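In `C/[N:8]=[C:7](/[O:1][C:4](C)=O)c1ccc([N+](=O)[O-])cc1` the carbon C7 carries a nitro-substituted aryl ring, a double bond to N8 and a single bond to O1. N8 bears a methyl group, and O1 bears an acetyl group whose carbonyl carbon is C4. In the product `C[C:4](=O)[N:8](C)[C:7](=[O:1])c1ccc([N+](=O)[O-])cc1` the acetyl group sits on N8. N8-C4 forms and O1-C4 breaks, C7-O1 rises to a double bond, and C7-N8 drops to a single bond.

The forecaster reasoned that the nitrogen lone pair should already point toward the acetyl group. It concluded that no isomerisation would be needed and that a single concerted shift through a cyclic transition state should occur. It expected partial charges to build up with no solvent to stabilise them. The forecaster thought that the nitro-substituted ring would weaken N8 as a nucleophile and raise the barrier a little. It also reasoned that the same ring would make the imidate carbon more electrophilic. The forecaster argued that the product should be clearly favoured. It reasoned that two carbonyl groups conjugated with the nitrogen lone pair would stabilise the product more than one ester carbonyl and a carbon-nitrogen double bond would stabilise the reactant.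

How high is the saddle point of this shift? Energies are given in electronic energy at ωB97M-V/def2-TZVP//B3LYP-D3(BJ)/def2-SVP in the gas phase, unless something else is named, and a barrier is counted from the reactant at its lowest located minimum. For the shift of the acetyl group the calculation gives a barrier in electronic energy above the reactant at its lowest located minimum at ωB97M-V/def2-TZVP//B3LYP-D3(BJ)/def2-SVP in the gas phase that comes to 21.2 kcal/mol. The blind forecast of 31.0 kcal/mol for the barrier in electronic energy above the reactant at its lowest located minimum at ωB97M-V/def2-TZVP//B3LYP-D3(BJ)/def2-SVP in the gas phase lies 9.8 kcal/mol over the calculated value.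

Zero-point energy enters next, giving a barrier in electronic energy with zero-point energy above the reactant at its lowest located minimum at ωB97M-V/def2-TZVP//B3LYP-D3(BJ)/def2-SVP in the gas phase that comes to 20.6 kcal/mol. The enthalpy scale shows a barrier in enthalpy above the reactant at its lowest located minimum at ωB97M-V/def2-TZVP//B3LYP-D3(BJ)/def2-SVP in the gas phase that comes to 20.2 kcal/mol. Free energy with harmonic modes brings a barrier in free energy (harmonic, 1 atm) above the reactant at its lowest located minimum at ωB97M-V/def2-TZVP//B3LYP-D3(BJ)/def2-SVP in the gas phase that comes to 22.1 kcal/mol. Treating the low modes after Grimme gives a barrier in free energy (low modes after Grimme, 1 atm) above the reactant at its lowest located minimum at ωB97M-V/def2-TZVP//B3LYP-D3(BJ)/def2-SVP in the gas phase that comes to 21.3 kcal/mol. The standard state of a free energy names the reference to which it refers: a fixed pressure for a gas or a fixed concentration for dissolved species. With the molar reference, the harmonic treatment shows a barrier in free energy (harmonic, 1 M) above the reactant at its lowest located minimum at ωB97M-V/def2-TZVP//B3LYP-D3(BJ)/def2-SVP in the gas phase that comes to 22.1 kcal/mol. The Grimme treatment on that reference shows a barrier in free energy (low modes after Grimme, 1 M) above the reactant at its lowest located minimum at ωB97M-V/def2-TZVP//B3LYP-D3(BJ)/def2-SVP in the gas phase that comes to 21.3 kcal/mol.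

The minimum at the reactant end of the path is a starting point of its own, and counting from there yields a barrier in electronic energy above the minimum at the reactant end of the path at ωB97M-V/def2-TZVP//B3LYP-D3(BJ)/def2-SVP in the gas phase that comes to 17.7 kcal/mol.

The whole step comes with a -15.2 kcal/mol reaction energy in electronic energy between the separate, relaxed molecules of the two sides at ωB97M-V/def2-TZVP//B3LYP-D3(BJ)/def2-SVP in the gas phase. The blind forecast of -16.0 kcal/mol for the reaction energy in electronic energy between the separate, relaxed molecules of the two sides at ωB97M-V/def2-TZVP//B3LYP-D3(BJ)/def2-SVP in the gas phase lies 0.8 kcal/mol under the calculated value and counts as a hit.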